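Which bonds have to be made and broken in `C[c:6]1oc(=O)[cH:3][cH:2][cH:8]1.CO[C:9]#[C:5]C>>CO[C:9]1=[C:5](C)[C@:6]2(C)OC(=O)[C@H:3]1[CH:2]=[CH:8]2`, and what stands on each side of it?

The step drawn here, read from left to right, is a Diels-Alder reaction of a 2-pyrone with an alkyne.

C3-C9 and C6-C5 have to be made, and the drawing breaks no bond outright; the other changes are changes of bond order. C3-C2 and C8-C6, double in the pyrone, each drop to a single bond, C2-C8 rises to a double bond, and C9-C5, triple in the alkyne, drops to a double bond. The left side holds two molecules. One is a pyrone, a six-membered ring of five carbons and one oxygen, with a carbonyl group on a carbon next to that oxygen. In it, C3 carries a hydrogen and is bonded to the carbonyl carbon, while C6 carries a methyl group and is bonded to the ring oxygen. The other is an alkyne in which C9 bears a methoxy group and C5 bears a methyl group. The right side holds one molecule, a bicyclic lactone. C3 and C6 are its bridgeheads, and three bridges of two atoms each link them: C9 with C5, C2 with C8, and the carbonyl carbon with the ring oxygen.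

The two levels differ in how the energy is computed, not in the structures: the geometries are those of B3LYP-D3(BJ)/def2-SVP; the comparison is of electronic energies in the gas phase; by reaction energy is meant the difference between the separate, relaxed molecules of the two sides.

From B3LYP/def2-SVP to B3LYP-D3(BJ)/def2-SVP this step's reaction energy goes from -29.3 kcal/mol to -39.7 kcal/mol; that is a shift of -10.4 kcal/mol.

Over 389 counted steps of this class, shifts run from -10.6 kcal/mol to -7.8 kcal/mol in eight cases of ten, with a median of -9.0 kcal/mol; this step is among those counted and lies inside that span.

With a further step of this class in hand, the reaction energy at B3LYP-D3(BJ)/def2-SVP is estimated as the one at B3LYP/def2-SVP less 9.0 kcal/mol, give or take 1.6 kcal/mol, that span's farthest reach from its median; that margin is on the change of level alone.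

For this step the rule yields -29.3 kcal/mol less 9.0 kcal/mol, that is -38.3 kcal/mol; the calculation at B3LYP-D3(BJ)/def2-SVP has -39.7 kcal/mol; the two values lie 1.4 kcal/mol apart, inside the margin.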